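What has to be known first is what stands on the page: `FC(F)(F)c1ccc([C@@H:8]([CH:3]=[CH2:1])[O:6][C:5](C(Cl)(Cl)Cl)=[NH:2])cc1>>FC(F)(F)c1ccc(/[CH:8]=[CH:3]/[CH2:1][NH:2][C:5](C(Cl)(Cl)Cl)=[O:6])cc1`. The step drawn here, read from left to right, is a [3,3]-sigmatropic rearrangement of an allylic imidate to an amide (the Overman type).

The forecaster thought first of the driving force. It reasoned that a strong carbonyl would replace a weaker carbon-nitrogen double bond. It expected a strongly exothermic step, and it concluded that the transition state should lie on the reactant side and be early.

What does the drawing itself fix? O6-C8 breaks and N2-C1 forms. C5-O6 rises to a double bond and N2-C5 drops to a single bond. C8-C3 rises to a double bond and C3-C1 drops to a single bond. The aryl ring with its trifluoromethyl group stands on C8, and the trichloromethyl group stands on C5.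

How long should the two changing bonds be at the saddle point? The forecaster pictured C8 taking on cationic character as O6-C8 stretched. It reasoned that conjugation with the aryl ring would stabilise that character despite the trifluoromethyl group. The forecaster expected a considerably stretched O6-C8 on those grounds. It thought that N2 would be electron-poor and a modest nucleophile. It expected N2-C1 to stay long, since nitrogen should only be beginning to bond to C1.

How high should the climb be? The forecaster reasoned that the aryl group would lower the barrier against a simple alkyl case, and that the trifluoromethyl group would push it back up.

Now the calculation, and first its geometry. At the saddle point the six reacting atoms form a ring in the chair shape. What of the bond that has to go? The optimised reactant has O6-C8 measuring 1.44 Å at the reactant end of the path. The saddle point then has O6-C8 measuring 2.00 Å at the transition state. The forecast of 2.00 Å for O6-C8 was exactly right, which counts as a hit.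

And the bond that has to form? The product end of the path has N2-C1 measuring 1.45 Å at the product end of the path. Back at the transition state, the structure has N2-C1 measuring 2.37 Å at the transition state. On this distance, the forecast of 2.30 Å for N2-C1 was 0.07 Å too short, which counts as a hit.

Distance is one measure. What of the bonding itself? For that question, by bond order is meant the Wiberg bond order in the IAO basis, by charge the IAO charge, at B3LYP-D3(BJ)/def2-SVP. The saddle point shows N2-C1 with a bond order of 0.21 at the transition state and O6-C8 with a bond order of 0.35. How far has each come along its own change? N2-C1 stands at 21% of its change in bond order, and O6-C8 stands at 61% of its change in bond order. On average the two forming and breaking bonds stand at 41% of their change in bond order. Which of the two has come the farther? At the transition state, N2-C1 is less advanced than O6-C8. The blind forecast that the transition state would be early does not hold: this is a central transition state.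

The remaining ring bonds need the same check. On the side of the carbonyl the saddle point has C5-O6 with a bond order of 1.36 at the transition state and N2-C5 with a bond order of 1.62. On the carbon side stand C8-C3 with a bond order of 1.32 and C3-C1 with a bond order of 1.61. The step has a synchronicity of 0.52 at the transition state. Does the path pause anywhere? The path runs in one stage.

And the charge on the oxygen that leaves C8? The calculation places -0.33 e on O6 at the reactant end of the path and -0.45 e on O6 at the transition state.

That leaves the energy, and its terms have to be fixed beforehand: energies are given in enthalpy at PBE0-D3(BJ)/def2-SVP//B3LYP-D3(BJ)/def2-SVP in the gas phase, unless something else is named, and a barrier is counted from the reactant at its lowest located minimum. What separates the two ends of the step? The two sides stand apart by a reaction energy of -23.2 kcal/mol in enthalpy between the separate, relaxed molecules of the two sides at PBE0-D3(BJ)/def2-SVP//B3LYP-D3(BJ)/def2-SVP in the gas phase. How high is the saddle point itself? The computed path has a barrier of 30.3 kcal/mol in enthalpy above the reactant at its lowest located minimum at PBE0-D3(BJ)/def2-SVP//B3LYP-D3(BJ)/def2-SVP in the gas phase. The blind forecast of 25.0 kcal/mol for the barrier in enthalpy above the reactant at its lowest located minimum at PBE0-D3(BJ)/def2-SVP//B3LYP-D3(BJ)/def2-SVP in the gas phase was 5.3 kcal/mol too low.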